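`O=[c:6]1[o:9][c:5](-c2ccccc2Cl)[n:1][s:4]1>>O=[C:6]=[O:9].Clc1ccccc1[C:5]#[N+:1][S-:4]`

`O=[c:6]1[o:9][c:5](C2CC2)[n:1][s:4]1>>O=[C:6]=[O:9].C1CC1[C:5]#[N+:1][S-:4]`

Read from left to right, both reactions drawn here are of one class: each is a loss of carbon dioxide from a 1,3,4-oxathiazol-2-one to a nitrile sulfide.

One change separates the two structures: the group on C5, a 2-chlorophenyl group in the 2-chlorophenyl member and a cyclopropyl group in the cyclopropyl member. Everything else in the drawings is shared. Each reactant is a five-membered ring. Going round it: C6, O9, C5, N1, S4, and back to C6, with a carbonyl oxygen outside the ring on C6. In the 2-chlorophenyl member, the chlorine stands on the benzene carbon next to the one bonded to C5. Both members break the same two ring bonds, C5-O9 and S4-C6, and no bond forms between atoms that start apart. The changed group sits directly on C5, an atom of one breaking bond; the group's attachment to C5 stays intact. The ring opens into two fragments. O9 stays on C6, and C6-O9 rises to a double bond, giving carbon dioxide as one product of both members. The other product is the nitrile sulfide, a chain in which C5-N1 is drawn as a triple bond and S4 stays on N1, with a formal positive charge on N1 and a formal negative charge on S4. The varied group ends up on C5 of this chain.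

Every barrier below is an electronic energy at B3LYP-D3(BJ)/def2-SVP; no lower barrier is named where the two lie within 1.0 kcal/mol; no structure is optimised anew in the solvent model: the geometries are the gas-phase ones; either member's barrier starts from the reactant at its lowest located minimum.

In the gas phase the calculation gives 31.0 kcal/mol for the 2-chlorophenyl member and 34.1 kcal/mol for the cyclopropyl member: the two lie 3.1 kcal/mol apart, and the 2-chlorophenyl member has the lower barrier.

For the 2-chlorophenyl member the barrier in a conductor-like polarizable continuum model of acetonitrile is 30.4 kcal/mol, for the cyclopropyl member it is 30.8 kcal/mol: 0.4 kcal/mol apart, and so too close to call.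

Set against the gas phase, the conductor-like model of acetonitrile moves the 2-chlorophenyl member's barrier by -0.6 kcal/mol and the cyclopropyl member's by -3.3 kcal/mol; the cyclopropyl member's barrier less the 2-chlorophenyl member's makes a gap of +3.1 kcal/mol before the change and of +0.4 kcal/mol after, a move of 2.7 kcal/mol.

Over 189 counted pairs, made of 157 reactions of this class, a single barrier moves by a median of 1.1 kcal/mol, the gap of a pair by a median of 0.5 kcal/mol, signs left aside; eight of ten gaps stay within 1.3 kcal/mol; the order that is called in the gas phase, in 73 pairs, stands in the conductor-like model of acetonitrile in 51, is turned round in none and is too close to call in 22; this pair is one of those counted.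

For a further pair of this class, the gap in the gas phase carries over to the conductor-like model of acetonitrile as it is, within 1.3 kcal/mol in eight cases of ten; against a gap's 0.5 kcal/mol, a barrier's own median move is 1.1 kcal/mol: twice as much or more; these numbers are on the change of medium alone, not on how true the continuum model is.

This pair's own move of the gap, 2.7 kcal/mol, lies beyond the 1.3 kcal/mol that covers eight cases of ten; and the order that is called in the gas phase cannot be called in the conductor-like model of acetonitrile.

How often such an estimate holds was counted on some computed cases of the class; for further cases it may hold less often.

Outside that comparison, on the same geometries, the more reliable ωB97M-V/def2-TZVP gives gas-phase barriers of 38.3 kcal/mol for the 2-chlorophenyl member and 40.0 kcal/mol for the cyclopropyl member.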